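`c1ccc([CH:7]=[N+:3]=[N-:4])cc1.FC(F)[C:5]#[CH:1]>>FC(F)[C:5]1=[CH:1][C@@H:7](c2ccccc2)[N:3]=[N:4]1`

`O=S(=O)(c1ccccc1)[CH:7]=[N+:3]=[N-:4].FC(F)[C:5]#[CH:1]>>O=S(=O)(c1ccccc1)[C@H:7]1[N:3]=[N:4][C:5](C(F)F)=[CH:1]1`

Each of the two reactions drawn here, read from left to right, is a 1,3-dipolar cycloaddition of a diazo compound to an alkyne.

The phenyl member and the phenylsulfonyl member share one alkyne: a terminal alkyne whose carbon C1 carries a hydrogen atom and whose carbon C5 carries a difluoromethyl group. They also share the diazo unit, a chain of three atoms running from carbon C7 through N3, which bears the formal positive charge, to the terminal N4, which bears the formal negative charge. C7 carries one hydrogen atom in each diazo compound. In both members two new bonds form: C7-C1 and N4-C5. None of the drawn bonds breaks. C7-N3 drops to a single bond, and C1-C5, a triple bond in the alkyne, is a double bond in the product. The one group that differs is the substituent on C7. In the phenyl member it is a phenyl ring, attached to C7 through a ring carbon. In the phenylsulfonyl member it is a phenylsulfonyl group, attached to C7 through sulfur, which also bears two oxygen atoms and a phenyl ring. This group stands directly on a reacting atom, one that receives a new bond. Each product is a five-membered ring of C7, C1, C5, N4 and N3, with a double bond between C1 and C5 and another between the two nitrogens. C1 keeps its hydrogen and C5 its difluoromethyl group, while C7, now a ring carbon with four single bonds, holds its hydrogen and the varied group.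

The two barriers have one kind of zero: the separated molecules; every barrier below is computed at B3LYP-D3(BJ)/def2-SVP in the gas phase; both kinds of energy rest on the geometries computed at B3LYP-D3(BJ)/def2-SVP, and the harmonic frequencies are computed there too; no lower barrier is named where the two lie within 1.0 kcal/mol; a free energy here means 298.15 K and an ideal gas at 1 atm for every molecule; two freely moving molecules have become one body at the saddle point, which trades translation and rotation for vibration, and the free energy counts this trade where the electronic energy does not. In electronic energy one finds a barrier of 9.5 kcal/mol for the phenyl member and of 7.9 kcal/mol for the phenylsulfonyl member; the gap is 1.6 kcal/mol, and the lower barrier is the phenylsulfonyl member's. The phenyl member comes to a barrier of 22.2 kcal/mol in free energy, the phenylsulfonyl member to one of 21.7 kcal/mol: 0.5 kcal/mol apart, and so too close to call. From electronic energy to free energy the phenyl member's barrier moves by +12.7 kcal/mol and the phenylsulfonyl member's by +13.8 kcal/mol; the gap, the phenylsulfonyl member's barrier less the phenyl member's, goes from -1.6 kcal/mol to -0.5 kcal/mol: a move of 1.1 kcal/mol. Over 327 counted pairs, made of 313 reactions of this class, by size, the median move is 12.8 kcal/mol for a barrier and 0.6 kcal/mol for a gap, and eight gaps of ten move by 1.1 kcal/mol or less; among the 226 pairs with a called gap in electronic energy the order is the same in free energy for 196, the other way round for none and too close to call for 30; this pair is among those counted. When a further pair of the class is taken up, the gap in electronic energy stands for the gap in free energy, give or take 1.1 kcal/mol in eight cases of ten; the barriers themselves move at least twice as far: 12.8 kcal/mol in the median against 0.6 kcal/mol; what is counted is how the change of the kind of energy carries through a pair, not the error of the harmonic treatment. The gap of this pair moves by 1.1 kcal/mol, which lies within the 1.1 kcal/mol of eight in ten; and the order that is called in electronic energy cannot be called in free energy.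

How often such an estimate holds was counted on some computed cases of the class; for further cases it may hold less often.

Outside that comparison, on the same geometries, the more reliable ωB97M-V/def2-TZVP gives electronic barriers of 12.4 kcal/mol for the phenyl member and 14.3 kcal/mol for the phenylsulfonyl member. By those values the phenyl member has the lower barrier, the reverse of the order found above. In free energy, by the same corrections as above, they become 25.1 kcal/mol for the phenyl member and 28.1 kcal/mol for the phenylsulfonyl member, so there the phenyl member has the lower barrier.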